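A: Here is the step: `[RhH:5]<-1(<-[C-:3]#[O+])(<-[C-]#[O+])(<-[P](C(C)(C)C)(C(C)(C)C)C(C)(C)C)<-[CH2:1]=[CH:4]1[C@@](CCC=C(C)C)(OCC#C)C>>[Rh:5](<-[C-:3]#[O+])([C@H:4]([CH3:1])[C@@](OCC#C)(C)CCC=C(C)C)(<-[C-]#[O+])<-[P](C(C)(C)C)(C(C)(C)C)C(C)(C)C`.
B: As drawn, C1-H5 forms, and Rh5-H5 and Rh5-C1 break.
A: What kind of event is that?
B: What happens here is a hydride shift from rhodium to the end carbon of a bound alkene.
A: Where do the structures come from?
B: A neural network potential named OrbMol v2 produced both geometries and energies.
A: What sits on the metal?
B: The ligands on Rh5 at the start include tri-tert-butylphosphine and two carbon monoxide ligands, alongside H5 and the alkene C1-C4, held side-on. C4 carries a fully substituted carbon with a methyl group, a propargyl ether and a chain ending in a second alkene. Neither that alkene nor the alkyne touches Rh5.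
A: And at the end of the step?
B: C1 is a methyl group on C4, and C4 sits on Rh5 as a branched alkyl.
A: What must the alkene do before the hydrogen can move?
B: The alkene starts turned across the bond from Rh5 to H5 and must line up on the way.
A: How far has the hydrogen travelled at the top of the barrier?
B: C1-H5 is 1.61 Å at the top of the barrier and 1.09 Å in the final form. Rh5-H5 goes from 1.53 Å in the starting form to 1.60 Å at the top of the barrier.
A: Does the alkene keep its hold on the metal there?
B: Rh5-C1 reads 2.22 Å at the top of the barrier, and Rh5-C4 is 2.12 Å at the top of the barrier.
A: What about the bond between its carbons?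
B: C4-C1 reads 1.44 Å at the top of the barrier, against 1.39 Å in the starting form and 1.53 Å in the final form.
A: Which angles frame the moving hydrogen?
B: At the top of the barrier the angle Rh5-H5-C1 comes to 88°, and at the top of the barrier the angle C4-Rh5-H5 comes to 73°.
A: Does the carbon monoxide at C3 feel the change?
B: Rh5-C3 runs from 1.93 Å in the starting form to 1.95 Å at the top of the barrier and to 1.87 Å in the final form.
A: How were the energies obtained?
B: OrbMol v2 aims to copy ωB97M-V/def2-TZVPD, and a small network taught at this level on like steps corrected its electronic energies.
A: And what do they count?
B: Energies are gas-phase electronic energy, measured from the starting form.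
A: What does the path cross?
B: The path crosses a saddle point 17.7 kcal/mol above the start. One starting conformer stands behind the barrier.
A: And the two ends?
B: The end minus the start comes to -0.3 kcal/mol, and the two count as level.
A: What stays outside these numbers?
B: Zero-point energy is left out of the electronic energies, while a hydrogen moves in this step. Forms with the ligands rearranged were not computed.
A: And the cycle around this step?
B: The remaining steps of the cycle were not calculated.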